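Two groups flank the reacting atoms in `C=C/[CH:7]=[CH:5]\[CH:8]=[CH:4]/[CH2:2]CCC>>C=C[CH2:7]/[CH:5]=[CH:8]\[CH:4]=[CH:2]\CCC`. C2 is a saturated carbon: it holds H2 and a propyl chain. C7, at the other end of the reacting stretch, is a carbon of a double bond and holds a vinyl group. Between them lie C4, C8 and C5. Counting both ends, five carbons lie on the route of H2 from C2 to C7.

What must change in the drawing? One bond forms and one breaks: H2-C7 is the new bond and H2-C2 is lost. Along the chain, C2-C4 rises to a double bond and C8-C5 rises to a double bond, while C4-C8 drops to a single bond and C5-C7 drops to a single bond. In the reactant the three double bonds alternate with single bonds in one unbroken run; in the product the saturated C7 stands between the vinyl group and the other two double bonds. As drawn, from left to right, this step is a [1,5]-sigmatropic hydrogen shift.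

The saddle point and the minima on both sides were optimised at B3LYP-D3(BJ)/def2-SVP, and every other level here is a single point on those structures. How high is the barrier at the level where the geometry was found? The setting, unless another is named: electronic energy, B3LYP-D3(BJ)/def2-SVP, the gas phase, with a barrier measured from the reactant at its lowest located minimum. The optimised structures give a 39.9 kcal/mol barrier above the reactant at its lowest located minimum, in electronic energy at B3LYP-D3(BJ)/def2-SVP in the gas phase.

What do the single points give for this hydrogen shift? The calculation arrives at a 43.7 kcal/mol barrier above the reactant at its lowest located minimum, in electronic energy at B3LYP/6-31G(d)//B3LYP-D3(BJ)/def2-SVP in the gas phase. Next in line stands a 42.0 kcal/mol barrier above the reactant at its lowest located minimum, in electronic energy at M06-2X/6-311+G(d,p)//B3LYP-D3(BJ)/def2-SVP in the gas phase. The remaining single point returns a 42.6 kcal/mol barrier above the reactant at its lowest located minimum, in electronic energy at M06-2X/def2-TZVP//B3LYP-D3(BJ)/def2-SVP in the gas phase.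

Now the reaction energies, with the levels in the same order. What separates the two ends of the step at the level of the geometry? The optimised minima give a 5.0 kcal/mol reaction energy between the reactant and the product, each at its lowest located minimum, in electronic energy at B3LYP-D3(BJ)/def2-SVP in the gas phase. The single points then come to a 4.2 kcal/mol reaction energy between the reactant and the product, each at its lowest located minimum, in electronic energy at B3LYP/6-31G(d)//B3LYP-D3(BJ)/def2-SVP in the gas phase. Next stands a 3.2 kcal/mol reaction energy between the reactant and the product, each at its lowest located minimum, in electronic energy at M06-2X/6-311+G(d,p)//B3LYP-D3(BJ)/def2-SVP in the gas phase. The remaining single point returns a 3.3 kcal/mol reaction energy between the reactant and the product, each at its lowest located minimum, in electronic energy at M06-2X/def2-TZVP//B3LYP-D3(BJ)/def2-SVP in the gas phase.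

How far does each single-point barrier stand from the one at the level of the geometry? Starting with the same single point as before, going from B3LYP-D3(BJ)/def2-SVP to B3LYP/6-31G(d)//B3LYP-D3(BJ)/def2-SVP, in electronic energy in the gas phase, raises the barrier, counted from the reactant at its lowest located minimum, by 3.8 kcal/mol. For the next one, going from B3LYP-D3(BJ)/def2-SVP to M06-2X/6-311+G(d,p)//B3LYP-D3(BJ)/def2-SVP, in electronic energy in the gas phase, raises the barrier, counted from the reactant at its lowest located minimum, by 2.1 kcal/mol. And for the remaining one, going from B3LYP-D3(BJ)/def2-SVP to M06-2X/def2-TZVP//B3LYP-D3(BJ)/def2-SVP, in electronic energy in the gas phase, raises the barrier, counted from the reactant at its lowest located minimum, by 2.7 kcal/mol.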